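`O=[C:5]=[CH:2]Br.N#Cc1cccc([CH:6]=[O:9])c1>>N#Cc1cccc([C@@H:6]2[C@@H:2](Br)[C:5](=O)[O:9]2)c1`

`O=[C:5]=[CH:2]Br.FC(F)[CH:6]=[O:9]>>O=[C:5]1[C@H:2](Br)[C@@H:6](C(F)F)[O:9]1`

As drawn, from left to right, either reaction is a [2+2] cycloaddition of a ketene with a carbonyl compound to a beta-lactone.

One thing differs between the 3-cyanophenyl member and the difluoromethyl member: the group on C6, the aldehyde carbon. In the 3-cyanophenyl member that group is a benzene ring, joined to C6 through a ring carbon, with a cyano group meta to that carbon. In the difluoromethyl member it is a single carbon bearing two fluorines and one hydrogen, joined straight to C6. Note for later: either way the changed group sits directly on an atom that picks up a new bond.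

The partner is the same in both: bromoketene, with C5 as the central carbon of the cumulated chain and C2 holding the bromine and one hydrogen. Each aldehyde brings its carbonyl, C6 double-bonded to O9. Two bonds form, alike in both members: C2-C6 and C5-O9. C2-C5 drops to a single bond. C6-O9 drops to a single bond too. No bond breaks outright.

Each product is a four-membered ring lactone. Round the ring the atoms run C2, C5, O9, C6. The oxygen on C5 stays as a carbonyl oxygen outside the ring. Bromine stays on C2 and the changed group on C6, both carbons drawn with a set configuration.

Two barriers that lie 1.0 kcal/mol or less apart count as too close to call; for either member a barrier is the height above the separated molecules; both kinds of energy are computed on one set of geometries, optimised at B3LYP-D3(BJ)/def2-SVP, with the harmonic frequencies from there; the numbers compared are barriers at B3LYP-D3(BJ)/def2-SVP in the gas phase; the zero-point-corrected energy is the electronic energy plus the zero-point energy of the harmonic vibrations.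

The 3-cyanophenyl member comes to a barrier of 11.9 kcal/mol in electronic energy, the difluoromethyl member to one of 13.2 kcal/mol: the 3-cyanophenyl member has the lower barrier, by 1.3 kcal/mol.

In the zero-point-corrected energy the barrier is 13.3 kcal/mol for the 3-cyanophenyl member and 14.7 kcal/mol for the difluoromethyl member; the gap is 1.4 kcal/mol, and the lower barrier is the 3-cyanophenyl member's.

Between electronic energy and the zero-point-corrected energy the two barriers move by +1.4 kcal/mol (the 3-cyanophenyl member) and +1.5 kcal/mol (the difluoromethyl member); taken as the difluoromethyl member's barrier less the 3-cyanophenyl member's, the gap is +1.3 kcal/mol in electronic energy and +1.4 kcal/mol in the zero-point-corrected energy, a move of 0.1 kcal/mol.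

For the 461 pairs counted in this class, which 357 reactions make up, 1.6 kcal/mol is the median size of a barrier's move and 0.1 kcal/mol that of a gap's; eight of ten gaps move by 0.3 kcal/mol or less; 338 of the pairs have a gap that is called in electronic energy: in the zero-point-corrected energy the order is kept in 333 of these, turned round in none and too close to call in 5; the count takes in this pair too.

For a further pair of this class, the gap in the zero-point-corrected energy is usually found within 0.3 kcal/mol of the gap in electronic energy; the barriers themselves move at least twice as far: 1.6 kcal/mol in the median against 0.1 kcal/mol; the 0.3 kcal/mol comes from the spread of the gaps' moves and says nothing of the error of the harmonic treatment.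

This pair's own move of the gap, 0.1 kcal/mol, lies within the 0.3 kcal/mol that covers eight cases of ten; and the order stands: the lower barrier is the 3-cyanophenyl member's in electronic energy and in the zero-point-corrected energy.

How often such an estimate holds was counted on some computed cases of the class; for further cases it may hold less often.

With the geometries unchanged, a better level, ωB97M-V/def2-TZVP, gives electronic barriers of 18.6 kcal/mol for the 3-cyanophenyl member and 17.3 kcal/mol for the difluoromethyl member. By those values the difluoromethyl member has the lower barrier, the reverse of the order found above. With zero-point energy, by the same corrections as above, they become 20.0 kcal/mol for the 3-cyanophenyl member and 18.8 kcal/mol for the difluoromethyl member, so there the difluoromethyl member has the lower barrier, the reverse of the order found above.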